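The forecaster had only the two drawings, the list of bonds that change, and the method to be used. It had no energy, no geometry and no charge from the calculation. The drawings are these: the starting material `C=[CH:9][O:5][NH:4][C:2](N)=[CH2:6]` and the product `C=[CH:9][CH2:6][C:2](=[NH2+])[NH:4][O-:5]`.

Reading them is simple enough. In the starting material a vinyl group hangs on O5 through C9, O5 is bonded to N4, N4 to C2, and C2 carries an amino group and a double bond to the methylene carbon C6. In the product the vinyl group has moved. C9-C6 forms and C9-O5 breaks. The outer carbon of the vinyl group keeps its double bond to C9 on both sides of the arrow. As drawn, the product carries a negative formal charge on O5 and a positive one on the nitrogen that was the amino group. The atoms that take part are C9, O5, N4, C2 and C6.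

The forecaster reasoned that a migration through these five atoms would be an awkward one. It pictured the amino nitrogen pushing electron density through C2 onto C6, so that C6 would attack C9 while O5 would leave as an oxide-like centre. The forecaster thought that a product with separated charges should lie above the neutral starting material in the absence of any solvent. The forecaster argued that such a climb should have a high barrier. It reasoned that the transition state should then look like the product, with the carbon-oxygen bond expected to be largely broken and the new carbon-carbon bond expected to be fairly advanced. Both distances were therefore expected to be long at the top of the path.

Now to the optimised structures, starting with the new bond. At the saddle point the calculation has C9-C6 measuring 1.89 Å at the transition state, against C9-C6 measuring 1.51 Å at the product end of the path. The blind forecast of 2.10 Å for C9-C6 at the transition state came out 0.21 Å too long.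

The bond to oxygen comes next. It starts as C9-O5 measuring 1.37 Å at the reactant end of the path, and the saddle point shows C9-O5 measuring 1.57 Å at the transition state. For this distance, the forecast of 2.00 Å for C9-O5 came out 0.43 Å too long.

Lengths are one way of asking how much has happened; bond orders are another. A word on definitions: charges are IAO charges and bond orders are Wiberg bond orders in the IAO basis, at B3LYP-D3(BJ)/def2-SVP. The saddle point has C9-C6 with a bond order of 0.57 at the transition state and C9-O5 with a bond order of 0.73. Set against the whole change of each bond, C9-C6 stands at 56% of its change in bond order, and C9-O5 stands at 31% of its change in bond order. Put side by side, at the transition state, C9-C6 is further along than C9-O5. Two of the bonds around C2 that only shift in order appear as C2-C6 with a bond order of 1.26 at the transition state and N4-C2 with a bond order of 1.24. In the drawings, C2-C6 drops from double to single and the bond from C2 to the amino nitrogen rises from single to double; N4-C2 is drawn single on both sides and shifts only in its computed order. The charge on the oxygen can be followed too: the computed values are -0.23 e on O5 at the reactant end of the path and -0.35 e on O5 at the transition state. For the carbon that makes the new bond they are -0.44 e on C6 at the reactant end of the path and -0.36 e on C6 at the transition state.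

Where does that place the saddle point along the path? Over both bonds, the two forming and breaking bonds have made 43% of their change in bond order on average. The blind forecast that the transition state would be late does not hold: this is a central transition state.

What remains is the height of the hill. The convention for energies comes in here: unless something else is named, an energy here is an electronic energy at ωB97M-V/def2-TZVP on geometries from B3LYP-D3(BJ)/def2-SVP in the gas phase, and a barrier is counted from the minimum at the reactant end of the path. The two ends of the path are separated by a reaction energy of -1.7 kcal/mol in electronic energy between the minima at the two ends of the path at ωB97M-V/def2-TZVP//B3LYP-D3(BJ)/def2-SVP in the gas phase. Between them the molecule has to cross a 47.5 kcal/mol barrier in electronic energy above the minimum at the reactant end of the path at ωB97M-V/def2-TZVP//B3LYP-D3(BJ)/def2-SVP in the gas phase. On that figure, the blind forecast of 40.0 kcal/mol for the barrier in electronic energy above the minimum at the reactant end of the path at ωB97M-V/def2-TZVP//B3LYP-D3(BJ)/def2-SVP in the gas phase came out 7.5 kcal/mol too low.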